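Two bonds have to be made in `C[N-:4][N+:7]#[C:9]c1ccc(F)cc1.c1coc([C:3]#[CH:1])n1>>C[n:4]1[n:7][c:9](-c2ccc(F)cc2)[c:3](-c2ncco2)[cH:1]1`: C9-C3 and N4-C1. They close one ring of five atoms, N4, N7, C9, C3 and C1, and the drawing marks no bond as broken outright. C9-N7 and C3-C1, each drawn triple on the left, stay as bonds of the new ring on the right. The product `C[n:4]1[cH:1][c:3](-c2ncco2)[c:9](-c2ccc(F)cc2)[n:7]1` shows the orientation that all members share: C9 joins C3 and N4 joins C1, so the group on C9 and the ring on C3 end up on neighbouring carbons.

All four members use the same partner, `[CH:1]#[C:3]c1ncco1`, in which C1 carries hydrogen and C3 carries a five-membered ring holding oxygen and nitrogen. In every member N4 carries a methyl group, and N7 stands between N4 and C9. The members differ in one place alone, the group on C9, and that carbon is itself one end of a new bond. As drawn, they fall into two pairs. In `C[N-:4][N+:7]#[C:9]c1ccc(F)cc1` and `C[N-:4][N+:7]#[C:9]c1ccc([N+](=O)[O-])cc1`, C9 bears a benzene ring, with the fluorine or the nitro group at the ring position opposite the attachment. In `C[N-:4][N+:7]#[C:9]C(C)(C)C` and `CC[C:9]#[N+:7][N-:4]C`, C9 bears an open alkyl group: tert-butyl through a carbon with three methyl groups, ethyl through a methylene carbon.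

Two questions stand open. How high is the barrier for each group, and which other quantity changes from member to member along with it?

Throughout, energies are given in electronic energy at ωB97M-V/def2-TZVP//B3LYP-D3(BJ)/def2-SVP in the gas phase and a barrier is counted from the separated molecules, unless something else is named. Setting one member of each pair side by side, the barrier in electronic energy above the separated molecules at ωB97M-V/def2-TZVP//B3LYP-D3(BJ)/def2-SVP in the gas phase for the 4-fluorophenyl member, 3.6 kcal/mol, is higher than that for the tert-butyl member, 2.2 kcal/mol. For the remaining two members, the barrier in electronic energy above the separated molecules at ωB97M-V/def2-TZVP//B3LYP-D3(BJ)/def2-SVP in the gas phase for the 4-nitrophenyl member, 2.4 kcal/mol, and that for the ethyl member, 2.6 kcal/mol, are about the same. Over all four groups the calculation finds a range of 1.4 kcal/mol between the lowest and the highest value of the barrier in electronic energy above the separated molecules at ωB97M-V/def2-TZVP//B3LYP-D3(BJ)/def2-SVP in the gas phase in the series.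

Does the reaction energy change along with the barrier? The members stand in rising order of the reaction energy in electronic energy between the separate, relaxed molecules of the two sides at ωB97M-V/def2-TZVP//B3LYP-D3(BJ)/def2-SVP in the gas phase: the 4-nitrophenyl member, -120.6 kcal/mol, and the ethyl member, -120.5 kcal/mol, about the same; the tert-butyl member, -118.6 kcal/mol; the 4-fluorophenyl member, -117.5 kcal/mol.

The next question concerns the saddle point itself: how far have the two new bonds come there? For this, bond orders are Wiberg bond orders in the IAO basis, at B3LYP-D3(BJ)/def2-SVP. In the optimised structures, the transition state is early in all four members. The distances come next. The ethyl structure has C9-C3 at 2.49 Å and N4-C1 at 2.32 Å at the transition state of the ethyl member, and the 4-nitrophenyl structure has C9-C3 at 2.42 Å and N4-C1 at 2.26 Å at the transition state of the 4-nitrophenyl member. In the other pair of the comparison, the tert-butyl structure has C9-C3 at 2.52 Å and N4-C1 at 2.22 Å at the transition state of the tert-butyl member, and the 4-fluorophenyl structure has C9-C3 at 2.48 Å and N4-C1 at 2.25 Å at the transition state of the 4-fluorophenyl member.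

Bond orders give a second measure of the same point. C9-C3 stands at 13% of its change in bond order at the transition state of the ethyl member, and N4-C1 stands at 15% of its change in bond order. At the transition state of the ethyl member, N4-C1 and C9-C3 are about equally far along. Turning to the nitro compound, C9-C3 stands at 14% of its change in bond order at the transition state of the 4-nitrophenyl member, and N4-C1 stands at 18% of its change in bond order. N4-C1 and C9-C3 are about equally far along at the transition state of the 4-nitrophenyl member. The same two bonds can be read in the tert-butyl member: C9-C3 stands at 13% of its change in bond order at the transition state of the tert-butyl member, and N4-C1 stands at 18% of its change in bond order. Last comes the fluorine compound, where C9-C3 stands at 13% of its change in bond order at the transition state of the 4-fluorophenyl member, and N4-C1 stands at 18% of its change in bond order.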